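The forecaster thought at once about the path that the silicon would take between the two structures. The structures are `CCOC(=O)C[C:3](=[O:9])[CH2:7][SiH3:8]>>CCOC(=O)C[C:3]([O:9][SiH3:8])=[CH2:7]`. On the left, Si8 is bonded to C7, and C7 is joined to the ketone carbon C3, which carries O9 as its carbonyl oxygen. On the right, Si8 is bonded to O9, and C7 is the methylene end of a carbon-carbon double bond. The ester group is joined to C3 through a methylene group and is drawn alike on both sides. The step drawn here, read from left to right, is a 1,3-shift of a silyl group from carbon to oxygen. Si8-O9 forms and Si8-C7 breaks, while C3-O9 drops to a single bond and C7-C3 rises to a double bond.

The forecaster pictured a cyclic arrangement of Si8, C7, C3 and O9, with silicon bound to C7 and O9 at once. It reasoned that silicon would tolerate a five-coordinate arrangement comparatively well. The forecaster argued that trading a silicon-carbon bond for a silicon-oxygen bond would give a strong driving force, so the barrier should stay within reach of a thermal shift. The forecaster thought that a partly formed silicon-oxygen bond and a tight angle at silicon should still cost something. The ester group was thought to be too remote to alter the barrier much. The forecaster concluded that the barrier would land at a figure set by the balance of these two pulls.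

Next the forecaster reasoned from the ordinary lengths of a silicon-carbon bond and a silicon-oxygen bond. It assumed that both partial bonds would be stretched by similar proportions in the transition state. The forecaster inferred that this stretching would give one length for Si8-C7 and one for Si8-O9. The forecaster judged that breaking and making would be roughly balanced. It concluded that the transition state should be central, about midway between the two ends of the path.

Now to the structures the calculation optimised, starting with the bond that must go. Si8 starts out on C7 with an Si8-C7 distance of 1.91 Å at the reactant end of the path. Along the path that bond reaches an Si8-C7 distance of 2.25 Å at the transition state. The forecast of 2.25 Å for Si8-C7 was exactly right, which counts as a hit.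

The new bond comes next. On the oxygen side the product structure shows an Si8-O9 distance of 1.68 Å at the product end of the path. Back along the path, the same pair of atoms shows an Si8-O9 distance of 1.94 Å at the transition state. The forecast of 1.95 Å for Si8-O9 was 0.01 Å too long, which counts as a hit.

Two further measures come in here. By bond order is meant the Wiberg bond order in the IAO basis, by charge the IAO charge, at B3LYP-D3(BJ)/def2-SVP. Silicon goes from a charge of 0.65 e on Si8 at the reactant end of the path to a charge of 0.76 e on Si8 at the transition state. The oxygen goes from a charge of -0.40 e on O9 at the reactant end of the path to a charge of -0.50 e on O9 at the transition state. How far have the bonds come at the top of the climb? Around silicon the calculation has an Si8-O9 bond order of 0.44 and an Si8-C7 bond order of 0.41. In the carbon and oxygen frame the same structure has a C7-C3 bond order of 1.37 and a C3-O9 bond order of 1.38. Along the path the bonds change in one stage. On average the two forming and breaking bonds stand at 54% of their change in bond order at the transition state. The blind forecast that the transition state would be central holds: the saddle point is central.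

The energy of the step remains. The level is ωB97M-V/def2-TZVP//B3LYP-D3(BJ)/def2-SVP in the gas phase and the energies are given in electronic energy, unless something else is named; a barrier is counted from the minimum at the reactant end of the path. Over the whole step the calculation has a -8.9 kcal/mol reaction energy in electronic energy between the minima at the two ends of the path at ωB97M-V/def2-TZVP//B3LYP-D3(BJ)/def2-SVP in the gas phase. Between those two ends the molecule has to cross a barrier in electronic energy above the minimum at the reactant end of the path at ωB97M-V/def2-TZVP//B3LYP-D3(BJ)/def2-SVP in the gas phase that comes to 27.7 kcal/mol. The blind forecast of 29.0 kcal/mol for the barrier in electronic energy above the minimum at the reactant end of the path at ωB97M-V/def2-TZVP//B3LYP-D3(BJ)/def2-SVP in the gas phase was 1.3 kcal/mol too high, which counts as a hit.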